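`CC(=O)[N-:3]/[N+:8](C)=[N:1]/C(F)F.CC(=O)[C:9]#[CH:2]`

Take N1-C2, N3-C9, N1-N8 and C2-C9: which of them have to be made, and which have to be reduced in order? Read the answer off the reaction as drawn: `CC(=O)[N-:3]/[N+:8](C)=[N:1]/C(F)F.CC(=O)[C:9]#[CH:2]>>CC(=O)[N:3]1[N:8](C)[N:1](C(F)F)[CH:2]=[C:9]1C(C)=O`.

As drawn, from left to right, this step is a 1,3-dipolar cycloaddition of an azimine to an alkyne.

Start with the azimine. What does its chain of three nitrogens look like? N3 carries an acetyl group and a formal negative charge. N8, the middle atom of the chain, carries a methyl group and a formal positive charge. N1 carries a difluoromethyl group and is joined to N8 by a double bond, while a single bond joins N3 to N8.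

And the partner? It is a terminal alkyne with an acetyl group. C2 carries a hydrogen, C9 carries the acetyl group, and a triple bond joins these two carbons.

Which end of the chain meets which end of the alkyne? As drawn, the new bond N1-C2 forms between the nitrogen with the difluoromethyl group and the carbon with the hydrogen. The new bond N3-C9 forms between the nitrogen with the acetyl group and the carbon with the acetyl group. N1-N8 drops to a single bond, and C2-C9 is a double bond in the product. At the saddle point, the reacting atoms form a ring of five atoms.

What is new in the product? It has a five-membered ring of three nitrogens and two carbons, and the formal charges of the azimine are gone.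

Barriers from the separated molecules, in electronic energy, in the gas phase, on geometries optimised at B3LYP-D3(BJ)/def2-SVP. This step's barrier reads 3.2 kcal/mol at B3LYP-D3(BJ)/def2-SVP and 9.8 kcal/mol at ωB97M-V/def2-TZVP, a move by +6.6 kcal/mol. For that change the class's median is +6.0 kcal/mol over 255 steps computed alike; eight of ten lie between +3.8 kcal/mol and +7.3 kcal/mol; this step lies inside that span. The barrier at B3LYP-D3(BJ)/def2-SVP with the class's median added came within 2.2 kcal/mol of the barrier at ωB97M-V/def2-TZVP in eight of ten or more of these steps: allow for as much on a next step of the class. For this step the sum is 9.2 kcal/mol and the barrier at ωB97M-V/def2-TZVP 9.8 kcal/mol: 0.6 kcal/mol apart, within the allowance.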